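Question: in the reaction `O=[C:9]=[CH:8]Cl.COC(OC)[CH:5]=[O:7]>>COC(OC)[C@H:5]1[C@H:8](Cl)[C:9](=O)[O:7]1`, which bonds change between the labelled atoms, and how is the barrier of this step to be stated?

In the ketene `O=[C:9]=[CH:8]Cl`, C8 carries one chlorine and one hydrogen and is doubly bonded to C9, and C9 has a second double bond, to the ketene oxygen. In the aldehyde `COC(OC)[CH:5]=[O:7]`, C5 carries one hydrogen and is doubly bonded to O7. The third neighbour of C5 is the acetal carbon, which bears two methoxy groups and one hydrogen. The chlorine therefore stands directly on a reacting atom, whereas the two methoxy groups stand one atom away from C5. The product is `COC(OC)[C@H:5]1[C@H:8](Cl)[C:9](=O)[O:7]1`.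

As drawn, from left to right, this step is a [2+2] cycloaddition of a ketene with a carbonyl compound to a beta-lactone.

Two bonds form, and each joins the ketene to the aldehyde. C8-C5 forms between the chlorine-bearing carbon and the aldehyde carbon, and it is a new carbon-carbon bond. C9-O7 forms between the ketene carbon that carries the oxygen and the aldehyde oxygen, and it is a new carbon-oxygen bond. No bond breaks as drawn. C8-C9 drops to a single bond, and C5-O7 drops to a single bond. The double bond from C9 to the ketene oxygen stands on both sides of the arrow.

New in the product is a four-membered ring of C5, C8, C9 and O7. C5 now bears O7, C8, its hydrogen and the acetal carbon. C8 bears C5, C9, its chlorine and its hydrogen. C9 is now the lactone carbonyl carbon, bonded to O7 and C8. Neither reactant has a stereocentre as drawn, whereas C5 and C8 are stereocentres in the product, each with its configuration specified.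

B3LYP-D3(BJ)/def2-SVP, gas phase, for energies, geometries and harmonic frequencies alike; in this class two molecules meet at the saddle point, and both barriers count from the separated molecules. Added here is the change in zero-point energy, the energy that a molecule's vibrations keep even at absolute zero. 10.0 kcal/mol in electronic energy, 11.7 kcal/mol with zero-point energy: a correction of +1.7 kcal/mol. Four in five of 380 counted reactions of the class show a correction from +1.2 kcal/mol to +1.9 kcal/mol, median +1.6 kcal/mol. A margin of 0.4 kcal/mol around the electronic barrier plus 1.6 kcal/mol took in at least four in five of these reactions: keep it for a further reaction. This reaction's own sum, 11.6 kcal/mol, misses the computed 11.7 kcal/mol by 0.1 kcal/mol: inside the margin.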